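A: On seeing `N[C:9](N)=[C:6]([NH2:7])[C:2]1(N)CC1>>N[C:9](N)([C-:6]=[NH2+:7])[C:2]1(N)CC1`, the forecaster thought of a shift of a carbon substituent across a double bond. The forecaster reasoned that the product carbon left with two substituents would be a carbene stabilised by its amino group.

B: What can be read off the drawing without any of that?

A: In the reactant `N[C:9](N)=[C:6]([NH2:7])[C:2]1(N)CC1` the ring carbon C2 is bonded to C6. In the product `N[C:9](N)([C-:6]=[NH2+:7])[C:2]1(N)CC1` it is bonded to C9. So C2-C9 forms and C2-C6 breaks. The three reacting carbons make a ring of three atoms at the saddle point. In the product C6 carries a formal negative charge and N7 a formal positive one.

B: How did the forecaster get from there to a barrier?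

A: The forecaster argued that turning the triamino alkene into a carbene should cost a great deal of electronic energy. It reasoned that the reverse reaction would face only a small hurdle of its own. The forward barrier was expected to be the reaction energy plus that hurdle.

B: And the geometry?

A: The forecaster pictured C2 bridging C6 and C9, bound to both. It reasoned that the two amino groups on C9 would make C9 reluctant to take the migrating carbon, so that the new bond should be well formed only late. It thought the amino group on C6 would stabilise the emerging carbene and, mistakenly, that this would pull the transition state toward the product; by Hammond's postulate, stabilising the product makes a transition state earlier. A late transition state was expected, with the breaking bond expected to be the more stretched of the two and the forming bond somewhat shorter.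

B: Then the geometry of the saddle point before any energy.

A: The calculation gives lengths of 1.99 Å for C2-C9 and 2.02 Å for C2-C6 at the transition state. On the meaning of the next quantities: the charges are IAO charges and the bond orders are of Wiberg's kind, in the IAO basis, at B3LYP-D3(BJ)/def2-SVP on the data set's geometries. The calculation gives a bond order of 0.42 for C2-C9 at the transition state and a bond order of 0.37 for C2-C6. On each bond's share: C2-C9 stands at 45% of its change in bond order, and C2-C6 stands at 64% of its change in bond order.

B: And the two bonds that flank the migration?

A: The calculation gives a bond order of 1.33 for C6-N7 and a bond order of 1.21 for C6-C9. The charges it gives are -0.23 e on C6, 0.09 e on C2 and 0.26 e on C9.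

B: Now the energies. Which convention applies?

A: For the energies, barriers are counted from the reactant as the data set optimised it on its own; unless something else is named they are given in electronic energy, in the gas phase, at B3LYP-D3/TZVP. The RGD1 data set gives the energies, at B3LYP-D3/TZVP; ours, on the set's geometries, are the bond orders and charges, at B3LYP-D3(BJ)/def2-SVP; the set assigned the saddle point to this reaction with a trained classifier, and it reports no path followed from it at a DFT level. The calculation gives a barrier in electronic energy at B3LYP-D3/TZVP in the gas phase (above the reactant as the data set optimised it on its own) that comes to 62.9 kcal/mol.

B: How do the two sides compare?

A: The calculation gives a 35.1 kcal/mol reaction energy in electronic energy at B3LYP-D3/TZVP in the gas phase (between the molecules of the two sides, each as the data set optimised it on its own). For the way back it gives a reverse barrier in electronic energy at B3LYP-D3/TZVP in the gas phase (above the product as the data set optimised it on its own) that comes to 27.8 kcal/mol. At this level, that is higher than the small hurdle the forecaster expected for the reverse reaction.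

B: Take the verdicts one at a time. The barrier?

A: On the barrier: the blind forecast of 60.0 kcal/mol for the barrier in electronic energy at B3LYP-D3/TZVP in the gas phase (above the reactant as the data set optimised it on its own) was 2.9 kcal/mol too low.

B: The place of the transition state?

A: On its position: the blind forecast that the transition state would be late does not hold: the transition state is central.

B: The two lengths?

A: On the forming bond: the blind forecast of 1.95 Å for C2-C9 at the transition state was 0.04 Å too short, which counts as a hit. On the breaking bond: the forecast of 2.10 Å for C2-C6 was 0.08 Å too long, which counts as a hit.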